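`C[C:8]1(C)[O:5][CH:2]=[C:9]1c1ccc(F)cc1`

C8 carries two methyl groups and C9 a para-fluorophenyl group in the reaction as drawn, `C[C:8]1(C)[O:5][CH:2]=[C:9]1c1ccc(F)cc1>>C[C:8](C)=[C:9](c1ccc(F)cc1)[CH:2]=[O:5]`. As drawn, from left to right, this step is a four-electron ring opening of a 2H-oxete. The reactant, `C[C:8]1(C)[O:5][CH:2]=[C:9]1c1ccc(F)cc1`, holds a four-membered ring of one oxygen and three carbons, in the sequence O5, C2, C9, C8. C8 bears no hydrogen: its four bonds run to O5, C9 and the two methyl carbons. C2 bears the one hydrogen of that ring and stands next to the oxygen, with C9 as its double-bond partner. The product, `C[C:8](C)=[C:9]([CH:2]=[O:5])c1ccc(F)cc1`, is an aldehyde, with C2 as the carbonyl carbon and O5 as the carbonyl oxygen. Its alkene has C8 at one end and C9 at the other. The one bond that breaks is O5-C8, which joins the ring oxygen to the carbon with the two methyl groups. O5-C2 rises to a double bond. C9-C8 rises to a double bond. C2-C9 drops to a single bond. Barriers are heights above the reactant at its lowest located minimum; all barriers rest on electronic energies from B3LYP-D3(BJ)/def2-SVP; a solvent model enters by single points alone, on the geometries optimised in the gas phase. This step's barrier stands at 24.6 kcal/mol in the gas phase and at 23.6 kcal/mol in a conductor-like polarizable continuum model of toluene: a change of -1.0 kcal/mol. Across the 318 steps counted in this class, the shift of the barrier has -0.9 kcal/mol as its median and -1.3 kcal/mol to -0.4 kcal/mol as the span of eight in ten; this step is one of the counted; it lies within that span. For a further step that belongs to this class, the barrier in the gas phase less 0.9 kcal/mol serves as the estimate of the one in the conductor-like model of toluene, plus or minus 0.5 kcal/mol, the farthest that the span runs from its median; no error of a continuum model is in that margin, only the spread of the shift; at 0.5 kcal/mol the margin is over half of the median's 0.9 kcal/mol: the rule says which way the barrier shifts rather than how far. Taking this step as the case, 24.6 kcal/mol less 0.9 kcal/mol is 23.7 kcal/mol; the barrier computed in the conductor-like model of toluene is 23.6 kcal/mol, a distance of 0.1 kcal/mol, inside the margin; had nothing been taken off, 1.0 kcal/mol would lie between the two.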